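`CC(C)(C)[N:7]=[N+:3]=[N-:2].C[C:8]#[C:6]Br`

Given tert-butyl azide and a bromoalkyne, which bonds change, how high is the barrier in two kinds of calculation, and what allowance does a next step of the same class need? A tert-butyl group sits on N7 of the azide, a methyl group on C8 of the alkyne and a bromine atom on C6, in the labelled reaction `CC(C)(C)[N:7]=[N+:3]=[N-:2].C[C:8]#[C:6]Br>>CC(C)(C)[n:7]1[n:3][n:2][c:6](Br)[c:8]1C`. As drawn, from left to right, this step is a 1,3-dipolar cycloaddition of an azide to an alkyne.

The azide `CC(C)(C)[N:7]=[N+:3]=[N-:2]` is a chain of three nitrogen atoms, N7, N3 and N2, drawn with two double bonds. N7 carries the tert-butyl group, N3 in the middle a positive formal charge, and N2 at the end a negative formal charge. The carbon attached to N7 bears three methyl groups. The alkyne `C[C:8]#[C:6]Br` has a triple bond between C8 and C6, and each of these two carbons bears one substituent.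

Two bonds form, and each joins an end of the azide chain to a carbon of the alkyne: N7-C8 forms at the methyl-bearing carbon, and N2-C6 forms at the bromine-bearing carbon. No bond breaks as drawn. N7-N3 and N3-N2, the two double bonds of the azide chain, and C8-C6, the triple bond of the alkyne, all stand as ring bonds in the product. At the transition state the reacting atoms N7, N3, N2, C6 and C8 form a ring of five atoms.

The new triazole ring of `C[c:8]1[c:6](Br)[n:2][n:3][n:7]1C(C)(C)C` has five members, three adjacent nitrogen atoms and two carbons, and the formal charges of the azide are gone. N7 bears the tert-butyl group, C8 the methyl group and C6 the bromine atom, while N3 and N2 bear ring bonds alone.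

Barriers from the separated molecules, in electronic energy, in the gas phase, on geometries optimised at B3LYP-D3(BJ)/def2-SVP. At B3LYP-D3(BJ)/def2-SVP this step's barrier is 17.6 kcal/mol, at B3LYP-D3(BJ)/def2-TZVP 20.9 kcal/mol: a move by +3.3 kcal/mol. That move has a median of +3.6 kcal/mol in its class (125 steps computed alike) and runs from +3.0 kcal/mol to +4.8 kcal/mol in eight of ten: this step lies inside that span. In eight of ten or more of these steps the class's median, added to the barrier at B3LYP-D3(BJ)/def2-SVP, gave the barrier at B3LYP-D3(BJ)/def2-TZVP to within 1.2 kcal/mol: on a next step of the class computed alike allow for that much. Held against this step: the sum, 21.2 kcal/mol, lies 0.3 kcal/mol from the barrier at B3LYP-D3(BJ)/def2-TZVP, 20.9 kcal/mol: inside the allowance.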